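Which groups sit on the reacting atoms, and what can be known before any energy is at hand? The drawing settles the structural part: `C[C:9]#[N+:5][CH2-:4].C/[CH:3]=[CH:7]/OC(F)(F)F>>C[C:9]1=[N:5][CH2:4][C@H:7](OC(F)(F)F)[C@H:3]1C`. In one molecule C9 carries a methyl group and is bonded to N5, and N5 is bonded to the methylene end C4; the formal positive charge lies on N5 and the formal negative charge on C4. In the other molecule C3 carries a methyl group, C7 carries the trifluoromethoxy group through its oxygen, and a double bond joins the two. Two bonds form, C9-C3 and C4-C7, and C3-C7 drops to a single bond. The product holds a five-membered ring with a carbon-nitrogen double bond. The step drawn here, read from left to right, is a 1,3-dipolar cycloaddition of a nitrile ylide to an alkene.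

How high should the climb be? The forecaster reasoned that the ylide would react as a strong nucleophile. It reasoned that substituents on both alkene carbons would raise the barrier, and it argued that bending the ylide toward the geometry of the ring would cost distortion energy. How much should the step release? The forecaster judged that trading one alkene bond and an unstable ylide for two new carbon-carbon single bonds and a carbon-nitrogen double bond would make the step strongly downhill. It expected the substitution on the alkene and the lost conjugation with the ether oxygen to trim that gain.

Both claims need agreed terms before they can be weighed. The level is ωB97M-V/def2-TZVP//B3LYP-D3(BJ)/def2-SVP in the gas phase, the energies are given in electronic energy and a barrier is counted from the separated molecules, unless something else is named. What does the saddle point cost on those terms? The calculation finds a barrier of 8.4 kcal/mol at ωB97M-V/def2-TZVP//B3LYP-D3(BJ)/def2-SVP in the gas phase, in electronic energy, above the separated molecules. The blind forecast of 12.0 kcal/mol for the barrier in electronic energy above the separated molecules at ωB97M-V/def2-TZVP//B3LYP-D3(BJ)/def2-SVP in the gas phase was 3.6 kcal/mol too high.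

What lies at the reactant end of the path? The two partners form a complex there, a minimum that offers a starting point of its own. That start yields a barrier of 11.6 kcal/mol at ωB97M-V/def2-TZVP//B3LYP-D3(BJ)/def2-SVP in the gas phase, in electronic energy, above the complex of the two partners. How far apart do the two zeros lie where the geometries were optimised? Counted from the complex of the two partners the barrier in electronic energy at B3LYP-D3(BJ)/def2-SVP in the gas phase is 5.0 kcal/mol higher than counted from the separated molecules. The depth of the complex is no sharp number here: in a double-zeta basis close partners borrow each other's basis functions, and that lowers both the complex and the transition state by a few kcal/mol against the separated molecules.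

The next thing to ask is how much depends on the method. The geometries stay fixed from here on, and only the energy evaluation changes. The barrier in electronic energy above the separated molecules in the gas phase, always with the saddle point and the minima on both sides as optimised at B3LYP-D3(BJ)/def2-SVP, comes to 4.6 kcal/mol at B3LYP-D3(BJ)/def2-SVP, 3.4 kcal/mol at B3LYP-D3(BJ)/6-31G(d), 4.8 kcal/mol at M06-2X/6-31G(d), 6.6 kcal/mol at PBE0-D3(BJ)/def2-TZVP and 8.4 kcal/mol at ωB97M-V/def2-TZVP. Three of these values can be set against the one at the level of the geometries. Keeping the functional, in electronic energy in the gas phase, the change from B3LYP-D3(BJ)/def2-SVP to B3LYP-D3(BJ)/6-31G(d)//B3LYP-D3(BJ)/def2-SVP lowers the barrier, counted from the separated molecules, by 1.2 kcal/mol. In the second comparison, in electronic energy in the gas phase, the change from B3LYP-D3(BJ)/def2-SVP to M06-2X/6-31G(d)//B3LYP-D3(BJ)/def2-SVP moves the barrier, counted from the separated molecules, by 0.2 kcal/mol: the two values count as about the same. In the third comparison, in electronic energy in the gas phase, the change from B3LYP-D3(BJ)/def2-SVP to PBE0-D3(BJ)/def2-TZVP//B3LYP-D3(BJ)/def2-SVP raises the barrier, counted from the separated molecules, by 2.0 kcal/mol.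

What does a surrounding medium do to the count? The barrier, counted from the separated molecules, rises by 1.8 kcal/mol on the way from the gas phase into a conductor-like polarizable continuum model of acetonitrile, at B3LYP-D3(BJ)/def2-SVP, in electronic energy. With the second model of that solvent, the barrier, counted from the separated molecules, rises by 2.0 kcal/mol on the way from the gas phase into the SMD (solvation model based on density) continuum model of acetonitrile, at B3LYP-D3(BJ)/def2-SVP, in electronic energy. Then the other solvent: the barrier, counted from the separated molecules, moves by 1.0 kcal/mol on the way from the gas phase into a conductor-like polarizable continuum model of toluene, at B3LYP-D3(BJ)/def2-SVP, in electronic energy: the two values count as about the same. In its second model, the barrier, counted from the separated molecules, rises by 1.4 kcal/mol on the way from the gas phase into the SMD (solvation model based on density) continuum model of toluene, at B3LYP-D3(BJ)/def2-SVP, in electronic energy.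

Where does the step lead? The path carries a -73.1 kcal/mol reaction energy at ωB97M-V/def2-TZVP//B3LYP-D3(BJ)/def2-SVP in the gas phase, in electronic energy, between the minima at the two ends of the path. The same minima show a -65.1 kcal/mol reaction energy at B3LYP-D3(BJ)/def2-SVP in the gas phase, in electronic energy, between the minima at the two ends of the path. The two sides show a -79.1 kcal/mol reaction energy at ωB97M-V/def2-TZVP//B3LYP-D3(BJ)/def2-SVP in the gas phase, in electronic energy, between the separate, relaxed molecules of the two sides. The blind forecast of -62.0 kcal/mol for the reaction energy in electronic energy between the separate, relaxed molecules of the two sides at ωB97M-V/def2-TZVP//B3LYP-D3(BJ)/def2-SVP in the gas phase was 17.1 kcal/mol too high.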